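Read from left to right, `C[O:4][C:8]Cl.Brc1ccc([SiH3:3])cc1>>C[O:4][C@@H:8](Cl)[SiH2:3]c1ccc(Br)cc1` puts a chlorine atom and a methoxy group on the carbon C8, and a benzene ring with a bromine atom para to the silicon on Si3, which also carries H3 and two other hydrogens. As drawn, from left to right, this step is an insertion of a singlet carbene into the Si-H bond of a hydrosilane.

Two bonds form, C8-Si3 and C8-H3, and one breaks, Si3-H3. H3 leaves the silicon and ends on C8, and the silicon ends on C8 as well, still bearing its ring and its two other hydrogens. In the product, C8 carries four different groups: hydrogen, chlorine, the methoxy group and the silyl group.

The saddle point of this step and the minima on both sides were optimised at B3LYP-D3(BJ)/def2-SVP, and every other level discussed here is a single point on those geometries. How high is the barrier at the level of the optimisation? What do the other levels give for this saddle point? And which way does each change of level act on this one barrier?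

The setting, unless another is named: electronic energy, B3LYP-D3(BJ)/def2-SVP, the gas phase, with a barrier measured from the complex of the two partners. The calculation finds a barrier of 14.0 kcal/mol in electronic energy above the complex of the two partners at B3LYP-D3(BJ)/def2-SVP in the gas phase. The single point with the dispersion term left out yields a barrier of 16.3 kcal/mol in electronic energy above the complex of the two partners at B3LYP/def2-SVP//B3LYP-D3(BJ)/def2-SVP in the gas phase. Beside these stands a barrier of 15.9 kcal/mol in electronic energy above the complex of the two partners at B3LYP-D3(BJ)/def2-TZVP//B3LYP-D3(BJ)/def2-SVP in the gas phase.

The far end of the path is the next thing to ask about. The optimised minima have a reaction energy of -57.5 kcal/mol in electronic energy between the minima at the two ends of the path at B3LYP-D3(BJ)/def2-SVP in the gas phase. The single point with the dispersion term left out yields a reaction energy of -55.5 kcal/mol in electronic energy between the minima at the two ends of the path at B3LYP/def2-SVP//B3LYP-D3(BJ)/def2-SVP in the gas phase. Beside these stands a reaction energy of -55.5 kcal/mol in electronic energy between the minima at the two ends of the path at B3LYP-D3(BJ)/def2-TZVP//B3LYP-D3(BJ)/def2-SVP in the gas phase.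

What separates each of the other levels from the level of the optimisation, for the barrier? Taking the dispersion term first, at B3LYP-D3(BJ)/def2-SVP, in electronic energy, the D3(BJ) dispersion term lowers the barrier, counted from the complex of the two partners, by 2.3 kcal/mol. Turning to the basis set, in electronic energy in the gas phase, the change from B3LYP-D3(BJ)/def2-SVP to B3LYP-D3(BJ)/def2-TZVP//B3LYP-D3(BJ)/def2-SVP raises the barrier, counted from the complex of the two partners, by 1.9 kcal/mol. Outside that comparison, ωB97M-V/def2-TZVP, which benchmarks usually find more accurate, gives this step a barrier of 23.5 kcal/mol on the same geometries.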